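`c1coc(C[C:2](=[O+:5][O-:3])[CH2:8]c2ccco2)c1`

Two furylmethyl groups sit on C2, the carbon of the carbonyl oxide, in the reaction as drawn: `c1coc(C[C:2](=[O+:5][O-:3])[CH2:8]c2ccco2)c1>>c1coc(C/[C:2]([O:5][OH:3])=[CH:8]/c2ccco2)c1`. C2 is double-bonded to O5, which carries the formal positive charge, and O5 is singly bonded to O3, which carries the formal negative charge. One of the two methylene carbons attached to C2 is labelled C8; it bears H8, another hydrogen and a furan ring, a five-membered ring of four carbons and one oxygen. The furan ring is joined to C8 through the ring carbon next to the ring oxygen. The step drawn here, read from left to right, is a 1,4-shift of a hydrogen from the syn alkyl group of a carbonyl oxide to its end oxygen. A chain of four atoms, C8, C2, O5 and O3, links the carbon that gives up the hydrogen to the oxygen that takes it. The H8-C8 bond breaks and the H8-O3 bond forms. The C8-C2 bond rises to a double bond, and the C2-O5 bond drops to a single bond. The product is a neutral vinyl hydroperoxide: O3 bears the former H8, C8 bears one hydrogen and its furan ring, and C2 bears the hydroperoxide group and the remaining furylmethyl group on the new double bond. On geometries from B3LYP-D3(BJ)/def2-SVP throughout: electronic energies in the gas phase, with barriers from the reactant at its lowest located minimum. From B3LYP-D3(BJ)/def2-SVP to B3LYP-D3(BJ)/def2-TZVP this step's barrier goes from 20.0 kcal/mol to 21.8 kcal/mol: by +1.8 kcal/mol. The moves of 63 steps computed alike in its class have the median +1.4 kcal/mol; eight of ten moves range from +0.6 kcal/mol to +1.8 kcal/mol: this step lies at the upper edge of that span. What carries over to a next step computed alike is the barrier at B3LYP-D3(BJ)/def2-SVP plus the class's median, with an allowance of 0.8 kcal/mol, as an estimate of the barrier at B3LYP-D3(BJ)/def2-TZVP: the sum lay that near in eight of ten or more of the steps counted. Left as it stands, this step's 20.0 kcal/mol at B3LYP-D3(BJ)/def2-SVP lies 1.8 kcal/mol from its barrier at B3LYP-D3(BJ)/def2-TZVP; the class's median added gives a sum of 21.4 kcal/mol, 0.4 kcal/mol away: within the allowance. This step belongs to the 63 steps counted.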